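`[H]/N=[CH:9]/C.[H]/N=[C:7](/C)[OH:4]`

Which groups sit on the reacting carbons? Each of the two carbons, C9 in one molecule and C7 in the other, carries a methyl group and a double bond to a nitrogen that bears one hydrogen: `[H]/N=[CH:9]/C.[H]/N=[C:7](/C)[OH:4]>>[H]/N=[C:7](C)\[C:9](C)=N/[H].[OH2:4]`.

In this step a carbon-carbon bond forms, a hydrogen-oxygen bond forms, a carbon-hydrogen bond breaks and a carbon-oxygen bond breaks; the steps of its class, steps that start from two molecules, taken from a public data set and computed anew, all share this pattern of bonds between the same elements.

In the steps of one class the same bonds change and the same ones share an atom; the members have at most 10 non-hydrogen atoms.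

What tells the two molecules apart? The third substituent does. On C9 it is the hydrogen H9, and that molecule is an imine. On C7 it is a hydroxyl group with the oxygen O4, and that molecule is an imidic acid.

Which bonds change, and between which atoms? C9-H9 breaks on the imine, and C7-O4 breaks on the imidic acid. C7-C9 forms between the two molecules, and O4-H9 forms between the atoms that each of the two carbons loses. At the saddle point C7, C9, H9 and O4 form a ring of four atoms.

What is new in the products? The new bond C7-C9 gives a single chain in which the two double bonds to nitrogen stand on neighbouring carbons. C7 and C9 each now bear a methyl group, a nitrogen and each other. The second product is water, made up of O4, its hydrogen and H9.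

The two barriers are taken from the separated molecules; one level serves throughout, B3LYP-D3(BJ)/def2-SVP in the gas phase, for geometries and harmonic frequencies too; in this class two molecules meet at the saddle point.

No vibration is ever at rest; what all of them keep at absolute zero is the zero-point energy, and its change enters the barrier.

In electronic energy the barrier is 76.6 kcal/mol, with zero-point energy 72.4 kcal/mol: this step's correction comes to -4.2 kcal/mol.

-3.0 kcal/mol is the median correction over 71 of the class's steps, and -4.0 kcal/mol to -2.1 kcal/mol holds four in five of them; the step told here lies under that range.

Taking 3.0 kcal/mol off the electronic barrier of each of these steps gave the one with zero-point energy to within 1.0 kcal/mol in at least four cases in five: the margin to keep.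

On this step the rule predicts 73.6 kcal/mol, the calculation finds 72.4 kcal/mol, 1.2 kcal/mol away, outside the margin.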